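`CC[Se:4]C.CC(C)[C:8](=[O:7])[O:1][OH:3]`

Exam question: follow the step below along its path, and state where the transition state lies, how high the barrier is and how the changes in the bonds stand to one another.

Se4 carries an ethyl group and a methyl group, and these are its only two neighbours. In the peracid, O3 is bonded to O1 and to H3, O1 is bonded to C8, and C8 carries the doubly bonded O7 and an isopropyl group. The step as drawn is `CC[Se:4]C.CC(C)[C:8](=[O:7])[O:1][OH:3]>>CC[Se@:4](C)=[O:3].CC(C)[C:8]([OH:7])=[O:1]`. As drawn, from left to right, this step is an oxidation of a selenide to the selenoxide by a peracid.

Comparing the two sides, Se4-O3 forms and H3-O7 forms, while O3-H3 breaks and O3-O1 breaks. O3 thus moves from O1 to Se4, and H3 moves from O3 to O7. On C8, C8-O7 drops to a single bond and O1-C8 rises to a double bond, so the acid group on the right has O1 as its doubly bonded oxygen and O7 as its hydroxyl oxygen. O3 is the atom common to three of the four bonds that form or break.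

For the path, unless something else is named, an energy here is an electronic energy at B3LYP-D3(BJ)/def2-SVP in the gas phase and a barrier is counted from the complex of the two partners. Bond orders are Wiberg bond orders in the IAO basis.

Where does the transition state lie? The transition state lies at 29% of the stretch of the path in which the bonds change. The atoms to look at there are Se4, O3 and O1, and then H3 and O7. 29% of the way along the stretch of the path in which the bonds change, the electronic energy at B3LYP-D3(BJ)/def2-SVP in the gas phase lies 9.0 kcal/mol above the complex of the two partners; Se4-O3 measures 2.33 Å (bond order 0.38), H3-O7 measures 1.74 Å (0.11), O3-H3 measures 0.99 Å (0.75), O3-O1 measures 1.77 Å (0.57).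

How high is the barrier? The calculation gives a 9.0 kcal/mol barrier at B3LYP-D3(BJ)/def2-SVP in the gas phase, in electronic energy, above the complex of the two partners. Beside it stands an 18.1 kcal/mol barrier at ωB97M-V/def2-TZVP//B3LYP-D3(BJ)/def2-SVP in the gas phase, in electronic energy, above the complex of the two partners.

How far have the four bonds come at the transition state? At the transition state the four forming and breaking bonds stand, on average, at 21% of their change in bond order; under 40% counts as early and over 60% as late, so it is early; the per cent of the stretch measures something else, the place on the way.

Which of O3-O1 and O3-H3 has come further at the transition state? At the transition state, O3-O1 is further along than O3-H3.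

Which of Se4-O3 and H3-O7 has come further at the transition state? Se4-O3 is further along than H3-O7 at the transition state.

Do the bonds change together or one after the other? Along the path Se4-O3 changes before O3-H3, and along the path O3-O1 changes before O3-H3. Along the path H3-O7 and O3-H3 change together. Along the path the bonds change in one stage.

The bonds to look at next are O3-H3 and H3-O7, both on H3. 99% of the way along the stretch of the path in which the bonds change, the electronic energy at B3LYP-D3(BJ)/def2-SVP in the gas phase lies 14.6 kcal/mol below the complex of the two partners; Se4-O3 measures 1.76 Å (bond order 1.06), H3-O7 measures 1.09 Å (0.60), O3-H3 measures 1.46 Å (0.25), O3-O1 measures 2.38 Å (0.03).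

The path goes on beyond the point at 99% of that stretch: the energy there is still 25.1 kcal/mol above the minimum at the product end of the path. In the calculation the step has a reaction energy of -39.7 kcal/mol at B3LYP-D3(BJ)/def2-SVP in the gas phase, in electronic energy, between the minima at the two ends of the path.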